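The bonds to make and break, with labels on the reacting atoms: `C[C@@H](C=O)[O:1][CH2:6][CH3:3]>>C[C@@H](C=O)[O+:1]=[CH-:6].[CH4:3]`. The class of this step gathers steps that start from one molecule, drawn from two public data sets and recomputed at one level, in each of which, as here, a carbon-hydrogen bond forms, a carbon-carbon bond breaks, a carbon-hydrogen bond breaks and a carbon-oxygen single bond becomes a double bond. Of a structure only the changing bonds, and which of them have an atom in common, decide on membership; 10 non-hydrogen atoms is the largest member's size.

The reactant, `[CH3:3][CH2:6][O:1][C@@H](C)C=O`, is an aldehyde with an ethoxy group on the carbon next to the aldehyde carbon. That carbon is a stereocentre and also carries a methyl group and a hydrogen. Ether oxygen O1 joins the stereocentre to the ethyl group, and every reacting atom sits in that ethoxy group. C6 is the methylene carbon, bonded to O1, C3, H6 and one further hydrogen. C3 is the methyl carbon, with three hydrogens of its own.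

H6 is bonded to C6 in the reactant and to C3 in the product: C3-H6 forms and C6-H6 breaks. C3-C6 breaks in the same step. C3 then carries four hydrogens and is a separate molecule, methane, `[CH4:3]`. C6-O1 rises to a double bond. In the other product, `[CH-:6]=[O+:1][C@@H](C)C=O`, C6 bears one hydrogen and a formal negative charge, and O1 bears a formal positive charge. The changing bonds share atoms: C3-H6 and C6-H6 have H6 in common, and C3-C6 has one carbon in common with each of them. At the saddle point C3, C6 and H6 make up a ring of three atoms, with O1 outside it.

In this class one molecule passes through the saddle point; level, geometries and harmonic frequencies: B3LYP-D3(BJ)/def2-SVP; an ideal gas, 298.15 K, 1 atm; barriers count from the minimum at the reactant end of the path. From electronic to Gibbs free energy a barrier adds three changes: zero-point energy, thermal enthalpy, and entropy times minus the temperature. In electronic energy the barrier is 84.3 kcal/mol, in free energy 77.8 kcal/mol: this step's correction comes to -6.5 kcal/mol. -1.7 kcal/mol is the entropy term by itself: translation and nearly all rotation of the single molecule carry through to the saddle point unchanged. Among 199 steps of this class the correction runs from -6.1 kcal/mol to -3.2 kcal/mol in four cases of five, with -4.2 kcal/mol as its median; the step told here lies under that range. An estimate for a further step of the class: its electronic barrier with 4.2 kcal/mol taken off, give or take 1.9 kcal/mol; at least four counted steps in five bear that out. What the median correction gives here, 80.1 kcal/mol, misses the computed 77.8 kcal/mol by 2.3 kcal/mol: outside the margin.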